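Start at the reactant end of the path, with both partners as drawn: `Fc1cc(F)cc([C:8]#[N+:1][CH2-:4])c1.[CH2:5]=[O:7]>>Fc1cc(F)cc([C:8]2=[N:1][CH2:4][O:7][CH2:5]2)c1`. One partner is a chain of three atoms, C8, N1 and C4. C8 carries a benzene ring with two fluorine atoms, each meta to C8, and is triple-bonded to N1. N1 bears the formal positive charge. C4, a methylene carbon, is singly bonded to N1 and bears the formal negative charge. The other partner is formaldehyde, in which C5 is double-bonded to O7. The step drawn here, read from left to right, is a 1,3-dipolar cycloaddition of a nitrile ylide to a carbonyl group.

Two bonds must form. C8-C5 is a new bond between the carbon that carries the benzene ring and the carbon of formaldehyde. C4-O7 is a new bond between the methylene end and the oxygen. C5-O7 drops to a single bond. The product holds a five-membered ring. Its members, in order round the ring, are C8, N1, C4, O7 and C5, with a double bond between C8 and N1. Neither fluorine atom has a bond that changes in the drawing, and the benzene ring is drawn alike on both sides.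

Two conventions apply to everything below. The setting, unless another is named: electronic energy, B3LYP-D3(BJ)/def2-SVP, the gas phase, with a barrier measured from the complex of the two partners. Alongside that, by bond order is meant the Wiberg bond order in the IAO basis.

How far apart do C8 and C5 stand, and C4 and O7, at the opening of the stretch of the path in which the bonds change? At 3% of the stretch of the path in which the bonds change, the electronic energy at B3LYP-D3(BJ)/def2-SVP in the gas phase is 0.8 kcal/mol above the complex of the two partners, with C8-C5 at 2.46 Å (bond order 0.16), C4-O7 at 2.84 Å (0.06).

With the same four atoms in view, C8, C5, C4 and O7, where does the transition state lie? The transition state is reached at 36% of the stretch of the path in which the bonds change.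

How high does that saddle point stand for the pair C8-C5 and C4-O7? The climb comes out as a barrier of 2.1 kcal/mol above the complex of the two partners, in electronic energy at B3LYP-D3(BJ)/def2-SVP in the gas phase. Beside it stands a barrier of 2.9 kcal/mol above the complex of the two partners, in electronic energy at ωB97M-V/def2-TZVP//B3LYP-D3(BJ)/def2-SVP in the gas phase.

How far have C8-C5 and C4-O7 come at the transition state, counted as a pair? The two forming bonds have made 21% of their change in bond order at the transition state, on average: by that measure (under 40% early, over 60% late) it is early; where it lies on the way, in per cent of the stretch, is another measure. The path runs in one stage.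

What do the distances between C8 and C5, and between C4 and O7, look like once the path stands beyond the transition state? At 76% of the stretch of the path in which the bonds change, the electronic energy at B3LYP-D3(BJ)/def2-SVP in the gas phase is 18.5 kcal/mol below the complex of the two partners, with C8-C5 at 1.70 Å (bond order 0.86), C4-O7 at 1.96 Å (0.61). The point at 76% of that stretch is not the path's end: its energy stands 36.8 kcal/mol above the minimum at the product end of the path. Next comes a reaction energy that comes to -55.3 kcal/mol between the minima at the two ends of the path, in electronic energy at B3LYP-D3(BJ)/def2-SVP in the gas phase. For steps of this kind the more reliable ωB97M-V/def2-TZVP puts the reaction energy about 7 kcal/mol lower than B3LYP-D3(BJ)/def2-SVP does, which would make it about -62 kcal/mol for this step.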